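Which bonds have to be made and broken in `CO[C:1](/[CH:6]=[N:3]/C)=[N+:8]=[N-:5]>>CO[c:1]1[cH:6][n:3](C)[n:5][n:8]1`, starting at N3 and N5?

The step drawn here, read from left to right, is a ring closure of an alpha-diazoimine to a 1,2,3-triazole.

The new bond is N3-N5, and it closes the ring. No bond of the reactant is drawn as gone.

What are the two molecules? The reactant is an open chain. C1 is joined to the diazo unit through N8, with N5 at the end of that unit, and C1 is also joined to C6, the imine carbon, which is double-bonded to N3. N8 carries a formal plus charge and N5 a formal minus charge. The product is a neutral five-membered ring of three nitrogens and two carbons.

What sits at the reacting atoms? C1 bears the methoxy group, C6 one hydrogen and N3 a methyl group, while N5 and N8 bear no substituent.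

What happens to the drawn bond orders? With the ring drawn in alternating single and double bonds, C6-C1 rises to a double bond, and N3-C6 and C1-N8 each drop to a single bond.

The comparison is of electronic energies in the gas phase; both levels are run on one set of geometries, from B3LYP-D3(BJ)/def2-SVP; reaction energies are differences between the reactant and the product, each at its lowest located minimum.

For this step the calculation gives a reaction energy of -35.1 kcal/mol at M06-2X/def2-TZVP and of -36.7 kcal/mol at ωB97M-V/def2-TZVP, a shift of -1.6 kcal/mol.

For this class (92 counted steps), the shift has a median of -2.4 kcal/mol, eight of ten from -2.9 kcal/mol to -1.8 kcal/mol; this step, one of those counted, lies over that span.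

For a further step in this class, the class's rule gives that step's reaction energy at ωB97M-V/def2-TZVP as the one at M06-2X/def2-TZVP less 2.4 kcal/mol, usually to within 0.6 kcal/mol, as far as that span reaches from the median; the margin is on the shift between the two levels alone, not on how accurate either level is.

On this step: -35.1 kcal/mol less 2.4 kcal/mol gives -37.5 kcal/mol; the calculation at ωB97M-V/def2-TZVP has -36.7 kcal/mol; the two values lie 0.8 kcal/mol apart, outside the margin.

How often such an estimate holds was counted on some computed cases of the class; for further cases it may hold less often.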